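`C[C:7](=[CH2:2])/[C:9](C)=[N:5]/N`

Bonds made and broken: C2-N5 forms, and that is the one new bond. Around it the drawn structures shift their double bonds: C7-C2 drops to a single bond, C9-C7 rises to a double bond, and C9-N5 drops to a single bond. The whole step is `C[C:7](=[CH2:2])/[C:9](C)=[N:5]/N>>C[C:7]1=[C:9](C)[N:5](N)[CH2:2]1`.

What sits on the reacting atoms? C2 is a terminal methylene end. C7 and C9 each carry a methyl group. N5 carries the amino group. The chain C2, C7, C9, N5 joins its two ends, so a ring of four atoms closes, and the reacting atoms at the saddle point make up that same ring.

Questions for myself. How close must the two chain ends get at the top of the path? Does the shuffle of double bonds keep pace with the new bond? Where between the two minima does the saddle point lie?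

For the distance, the geometry shows C2-N5 at 2.02 Å at the transition state, against C2-N5 at 1.51 Å at the product end of the path. By bond order, C2-N5 has come 56% of the way from its reactant to its product Wiberg bond order at the transition state. The three bonds of the chain come next: the calculation gives a Wiberg bond order (IAO basis) of 1.28 for C7-C2, a Wiberg bond order (IAO basis) of 1.50 for C9-C7 and a Wiberg bond order (IAO basis) of 1.29 for C9-N5. As for the sequence of events, the path runs in one stage. As for the location, this is a central transition state.

Does charge build up on either chain end? For the carbon the calculation gives an IAO charge of -0.30 e on C2 at the reactant end of the path and an IAO charge of -0.21 e on C2 at the transition state. For the nitrogen it gives an IAO charge of -0.18 e on N5 at the reactant end of the path and an IAO charge of -0.16 e on N5 at the transition state.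

Now the energies, as single points at B3LYP/def2-SVP on B3LYP-D3(BJ)/def2-SVP geometries, gas phase. What does ring closure cost, and where does it end? This level gives a barrier of 39.3 kcal/mol in electronic energy above the minimum at the reactant end of the path at B3LYP/def2-SVP//B3LYP-D3(BJ)/def2-SVP in the gas phase. For the end point it gives a reaction energy of 18.8 kcal/mol in electronic energy between the minima at the two ends of the path at B3LYP/def2-SVP//B3LYP-D3(BJ)/def2-SVP in the gas phase.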